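Let us start with what stands on the board. The reactant `C/[CH:9]=[C:3](\N)[CH:8](C)[C:7](N)=O` is an open chain. C3 and C9 share a double bond; C3 carries an amino group, and C9 carries a methyl group and a hydrogen. Next to C3 sits C8, with a methyl group of its own and the carboxamide carbon C7. The product `C[CH:9]1[CH:8](C)[C:3]1(N)[C:7](N)=O` is a three-membered ring made of C3, C8 and C9, and there the carboxamide sits on C3 beside the amino group. So we can name the changes from the drawings alone. C8-C9 forms. C7-C3 forms. C8-C7 breaks. C3-C9 drops to a single bond. In words, the carboxamide group moves from C8 to its neighbour C3, and the chain closes on itself.

What would one expect from these drawings? The forecaster reasoned that the amino group on C3 should help that carbon take up the migrating carboxamide carbon. It thought that the carbonyl could support an arrangement in which C7 bridges C8 and C3. The migration, with C8-C7 loosening, was therefore expected to come ahead of the closure of C8-C9. The forecaster pictured a path in two stages over one saddle point, with the shift of the group expected in the opening stage and the ring closure expected in the closing one. The forecaster argued that the product should lie above the reactant, so the transition state should be late. For an uncatalysed shift of this kind it expected a costly climb and named a figure for it.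

Now we walk along the path. Two conventions before anything else: energies are given in electronic energy at B3LYP-D3(BJ)/def2-SVP in the gas phase, unless something else is named, and a barrier is counted from the minimum at the reactant end of the path. Also, the bond orders are of Wiberg's kind, in the IAO basis.

We look at the four reacting atoms, which form a ring of four at the transition state, and we ask where C7 stands between its old partner and its new one. Right where the stretch opens, at 2% of the stretch of the path in which the bonds change the electronic energy at B3LYP-D3(BJ)/def2-SVP in the gas phase is 64.9 kcal/mol above the minimum at the reactant end of the path, with C8-C9 at 2.40 Å (bond order 0.05), C7-C3 at 1.98 Å (0.22), C8-C7 at 1.46 Å (1.00).

Next we ask where the top of the path is. In the calculation, the transition state lies at 32% of the stretch of the path in which the bonds change. For its height we find an 86.6 kcal/mol barrier in electronic energy above the minimum at the reactant end of the path at B3LYP-D3(BJ)/def2-SVP in the gas phase. A second functional on the same geometry yields an 84.1 kcal/mol barrier in electronic energy above the minimum at the reactant end of the path at ωB97M-V/def2-TZVP//B3LYP-D3(BJ)/def2-SVP in the gas phase. On that height, the blind forecast of 45.0 kcal/mol for the barrier in electronic energy above the minimum at the reactant end of the path at B3LYP-D3(BJ)/def2-SVP in the gas phase lies 41.6 kcal/mol under the calculated value.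

How do the three bonds compare at the top? There, C7-C3 is further along than C8-C7 at the transition state, and at the transition state, C8-C7 is less advanced than C8-C9. The blind forecast that the transition state would be late does not hold: judged by how far the bond changes have come, the transition state is early.

Beyond the top we keep our eyes on the same three distances, and above all on whether C8 still has its carboxamide. In the middle, at 50% of the stretch of the path in which the bonds change the electronic energy at B3LYP-D3(BJ)/def2-SVP in the gas phase is 83.0 kcal/mol above the minimum at the reactant end of the path, with C8-C9 at 2.04 Å (bond order 0.59), C7-C3 at 1.58 Å (0.79), C8-C7 at 1.60 Å (0.81).

That brings us to the sequence of the old bond and the ring-closing bond. The computed path says that C8-C9 reaches half of its change at 41% of the stretch of the path in which the bonds change, whereas C8-C7 reaches half of its change at 82% of that stretch. As to which of these two moves when, the blind forecast that C8-C7 would change before C8-C9 along the path does not hold: along the path C8-C9 changes before C8-C7.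

What remains is the shape of the whole path, and here the forecast that the path would run in two stages does not hold: the path runs in one stage.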